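What can be read off the drawing before anything is computed? The reaction is `CO[C:8]([C:4](C)=[CH2:5])=[CH2:6].FC[CH:1]=[O:2]>>CO[C:8]1=[C:4](C)[CH2:5][C@H:1](CF)[O:2][CH2:6]1`. C5 and C6 are the methylene ends of the diene, and C1 and O2 are the carbon and oxygen of the aldehyde. C5-C1 and C6-O2 are the two new bonds, and they close a six-membered ring. In the same step C4-C8 rises to a double bond, while C4-C5, C6-C8 and C1-O2 drop from double to single bonds. C4, next to C5, carries a methyl group. C8, next to C6, carries the group that varies: methoxy in the reaction above, ethyl in the partner diene `[CH2:5]=[C:4](C)[C:8](=[CH2:6])CC`. C8 forms no new bond as drawn, so the change sits next to a reacting atom.

What should such a change do? The forecaster reasoned that the fluoromethyl group would make the aldehyde more electrophilic and that the barrier would fall as the diene became richer in electrons. It judged methoxy to be the stronger donor of the two groups. It reasoned that methoxy would push electrons mainly toward C6. It thought this push misdirected at an end bonding to oxygen, and it expected the activation to be blunted. The forecaster expected the methoxy member to have the lower barrier all the same, and it guessed a figure for the gap.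

The level is ωB97M-V/def2-TZVP//B3LYP-D3(BJ)/def2-SVP in the gas phase, the energies are given in electronic energy and a barrier is counted from the separated molecules, unless something else is named. Each member's transition state is the exo one; the endo paths are not compared here. The blind forecast that the methoxy member would have the lower barrier does not hold: the barrier in electronic energy above the separated molecules at ωB97M-V/def2-TZVP//B3LYP-D3(BJ)/def2-SVP in the gas phase for the methoxy member, 26.1 kcal/mol, is higher than that for the ethyl member, 23.0 kcal/mol. Concerning the size of the gap, the blind forecast of 1.5 kcal/mol for the gap by which the methoxy member would lie below the other, both barriers taken in electronic energy above the separated molecules at ωB97M-V/def2-TZVP//B3LYP-D3(BJ)/def2-SVP in the gas phase, came out 4.6 kcal/mol too large.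

What does the change do, counted from one member to the other? The barrier in electronic energy above the separated molecules at ωB97M-V/def2-TZVP//B3LYP-D3(BJ)/def2-SVP in the gas phase of the ethyl member lies 3.1 kcal/mol below that of the methoxy member. What does the method of the geometries give for the same pair? The barrier in electronic energy above the separated molecules at B3LYP-D3(BJ)/def2-SVP in the gas phase for the methoxy member, 19.3 kcal/mol, is higher than that for the ethyl member, 16.1 kcal/mol.

What has to be known next is what each transition state looks like. By bond order is meant the Wiberg bond order in the IAO basis, by charge the IAO charge, at B3LYP-D3(BJ)/def2-SVP. The varied group stands next to C6. The bond to ask about next is C6-O2. How far has it come in each member, and what charges do C5, C1 and O2 carry? The two members are about the same in the share of its change in bond order that C6-O2 has made, the charge on C5, the charge on C1 and the charge on O2, all at the transition state.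

And the other new bond? At the transition state of the methoxy member, C6-O2 is less advanced than C5-C1, and C5-C1 stands at 53% of its change in bond order at the transition state of the methoxy member. At the transition state of the ethyl member, C5-C1 is further along than C6-O2, and C5-C1 stands at 48% of its change in bond order at the transition state of the ethyl member.

Where does each member end up? In the calculation, the reaction energy in electronic energy between the separate, relaxed molecules of the two sides at ωB97M-V/def2-TZVP//B3LYP-D3(BJ)/def2-SVP in the gas phase for the methoxy member, -25.7 kcal/mol, is higher than that for the ethyl member, -31.0 kcal/mol.

One reacting atom remains, C6, the end beside the varied group. At this atom the calculation finds that the charge on C6 at the transition state of the ethyl member, -0.14 e, is more positive than that at the transition state of the methoxy member, -0.22 e. Does the charge on C6 go along with the barrier here?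

In this pair the lower barrier in electronic energy above the separated molecules at ωB97M-V/def2-TZVP//B3LYP-D3(BJ)/def2-SVP in the gas phase goes with the less negative charge on C6 at the transition state.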